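Notes to self on one ring, two groups. The reactants as drawn: `C[N:2]1[C:9](=[O:4])[C:8](=O)[C:7](Cl)=[C:1]1c1c(F)c(F)c(F)c(F)c1F` and `C[Si](C)(C)[C:1]1=[C:7](Cl)[C:8](=O)[C:9](=[O:4])[N:2]1C`. Each is a five-membered ring. Reading round it: N2 carries the methyl group, C9 and C8 are neighbouring carbonyl carbons, C7 carries the chlorine, and C1, double-bonded to C7, closes the ring back to N2. The one change is the group on C1: pentafluorophenyl, attached through a ring carbon, against trimethylsilyl, attached through silicon. Everything else is identical.

The step as drawn, with the pentafluorophenyl member: `C[N:2]1[C:9](=[O:4])[C:8](=O)[C:7](Cl)=[C:1]1c1c(F)c(F)c(F)c(F)c1F>>C/[N:2]=[C:1](\c1c(F)c(F)c(F)c(F)c1F)[C:7](Cl)=[C:8]=O.[C-:9]#[O+:4]`. With the trimethylsilyl member: `C[Si](C)(C)[C:1]1=[C:7](Cl)[C:8](=O)[C:9](=[O:4])[N:2]1C>>C[Si](C)(C)/[C:1](=[N:2]\C)[C:7](Cl)=[C:8]=O.[C-:9]#[O+:4]`. N2-C9 breaks and C9-C8 breaks. C9 leaves with O4 as carbon monoxide, and the ring opens to a chain. N2-C1 rises to a double bond, C8-C7 rises to a double bond, C9-O4 rises to a triple bond, and C7-C1 drops to a single bond.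

Where does the varied group sit relative to all this? C1 is bonded to N2, an atom that loses a bond, so the group stands next to a reacting atom. C9-C8 is the ring bond opposite C1.

Open questions for these notes. How high is the barrier with each group? How far has each breaking bond come at each transition state? Where does each step end?

Convention for the energies: what follows is electronic energy at ωB97M-V/def2-TZVP on geometries from B3LYP-D3(BJ)/def2-SVP in the gas phase, with each barrier counted from the reactant at its lowest located minimum, wherever nothing else is named. In the calculation, from the pentafluorophenyl member to the trimethylsilyl member the barrier in electronic energy above the reactant at its lowest located minimum at ωB97M-V/def2-TZVP//B3LYP-D3(BJ)/def2-SVP in the gas phase goes up by 6.9 kcal/mol, from 45.6 kcal/mol to 52.5 kcal/mol.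

Now the two transition states, one bond at a time. For the bonds, bond orders are Wiberg bond orders in the IAO basis, at B3LYP-D3(BJ)/def2-SVP. N2 is the neighbour of the varied group, so N2-C9 comes up next. How far has it come in each member, and how evenly do the two breaking bonds change? The computed structures answer both at once: the two members are about the same in the share of its change in bond order that N2-C9 has made and the synchronicity, all at the transition state.

Then the bond opposite C1. How far has C9-C8 come in each member? Here, the share of its change in bond order that C9-C8 has made at the transition state of the pentafluorophenyl member, 73%, is smaller than that at the transition state of the trimethylsilyl member, 83%.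

Now the pair of breaking bonds as a whole. In the calculation, the mean share of their change in bond order that the two breaking bonds have made at the transition state of the pentafluorophenyl member, 75%, is smaller than that at the transition state of the trimethylsilyl member, 81%. As for the place of the saddle point on the path, the transition state is late in both members.

Where does each step end, with the open chain and carbon monoxide apart? For the two ends of the path, the reaction energy in electronic energy between the separate, relaxed molecules of the two sides at ωB97M-V/def2-TZVP//B3LYP-D3(BJ)/def2-SVP in the gas phase for the trimethylsilyl member, 41.0 kcal/mol, is higher than that for the pentafluorophenyl member, 33.5 kcal/mol.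

One more look at the two barriers, on the energies of the geometry optimisations: the barrier in electronic energy above the reactant at its lowest located minimum at B3LYP-D3(BJ)/def2-SVP in the gas phase for the pentafluorophenyl member, 48.2 kcal/mol, is lower than that for the trimethylsilyl member, 54.7 kcal/mol.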